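In the structures `Fc1c(F)c(F)c(N2CC[C:8](=[O+:1][O-:2])CC2)c(F)c1F>>Fc1c(F)c(F)c(N2CC[C:8]3(CC2)[O:2][O:1]3)c(F)c1F`, the bonds at issue both sit at C8: C8-O2 forms, and C8-O1 drops to a single bond. In the reactant, O1 carries a formal positive charge and the terminal O2 a formal negative charge. In the product these charges are gone, and C8 bears both oxygens, which remain bonded to each other. The pentafluorophenyl group stays on the ring nitrogen throughout, and the nitrogen ring stays intact. As drawn, from left to right, this step is a closure of a carbonyl oxide to a dioxirane.

How high is the barrier to this step? Which number does that word stand for, once the kind of energy is varied? And from which point does the count begin? For the discussion that follows, energies are given in electronic energy at ωB97M-V/def2-TZVP//B3LYP-D3(BJ)/def2-SVP in the gas phase and a barrier is counted from the reactant at its lowest located minimum, unless something else is named. On that basis the step has an 18.1 kcal/mol barrier in electronic energy above the reactant at its lowest located minimum at ωB97M-V/def2-TZVP//B3LYP-D3(BJ)/def2-SVP in the gas phase.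

Consider first the vibrational corrections. Zero-point energy is the vibrational energy that a molecule retains even in its lowest vibrational state. Including this term gives a 17.4 kcal/mol barrier in electronic energy with zero-point energy above the reactant at its lowest located minimum at ωB97M-V/def2-TZVP//B3LYP-D3(BJ)/def2-SVP in the gas phase. The next kind of energy brings a 17.1 kcal/mol barrier in enthalpy above the reactant at its lowest located minimum at ωB97M-V/def2-TZVP//B3LYP-D3(BJ)/def2-SVP in the gas phase. Turning to free energy, the calculation places the saddle point at an 18.1 kcal/mol barrier in free energy (harmonic, 1 atm) above the reactant at its lowest located minimum at ωB97M-V/def2-TZVP//B3LYP-D3(BJ)/def2-SVP in the gas phase. With the low modes treated after Grimme, the figure becomes a 17.8 kcal/mol barrier in free energy (low modes after Grimme, 1 atm) above the reactant at its lowest located minimum at ωB97M-V/def2-TZVP//B3LYP-D3(BJ)/def2-SVP in the gas phase. The barrier, counted from the reactant at its lowest located minimum, moves by 0.3 kcal/mol when free energy (low modes after Grimme, 1 atm) takes the place of electronic energy at B3LYP-D3(BJ)/def2-SVP in the gas phase: the two values count as about the same.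

The standard state remains to be considered. For harmonic free energy, the other standard state gives an 18.1 kcal/mol barrier in free energy (harmonic, 1 M) above the reactant at its lowest located minimum at ωB97M-V/def2-TZVP//B3LYP-D3(BJ)/def2-SVP in the gas phase. With the low modes after Grimme, it gives a 17.8 kcal/mol barrier in free energy (low modes after Grimme, 1 M) above the reactant at its lowest located minimum at ωB97M-V/def2-TZVP//B3LYP-D3(BJ)/def2-SVP in the gas phase.

The starting point is a separate matter. All the values so far begin at the reactant in its lowest minimum, whereas the path itself begins at the minimum at its reactant end. The step then has an 18.9 kcal/mol barrier in electronic energy above the minimum at the reactant end of the path at ωB97M-V/def2-TZVP//B3LYP-D3(BJ)/def2-SVP in the gas phase.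

The path ends at the product. The step has a reaction energy of -25.4 kcal/mol in electronic energy between the minima at the two ends of the path at ωB97M-V/def2-TZVP//B3LYP-D3(BJ)/def2-SVP in the gas phase. It also has a reaction energy of -21.3 kcal/mol in electronic energy between the minima at the two ends of the path at B3LYP-D3(BJ)/def2-SVP in the gas phase.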